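`C/[N:3]=[C:1](\c1ccc(Cl)cc1)[O:9][c:6]1ccccc1`

Notes to self, reading the drawn structures: on the left N3 carries a methyl group and is double-bonded to C1, C1 carries a para-chlorophenyl ring, and O9 links C1 to C6, a carbon of an unsubstituted phenyl ring: `C/[N:3]=[C:1](\c1ccc(Cl)cc1)[O:9][c:6]1ccccc1>>C[N:3]([C:1](c1ccc(Cl)cc1)=[O:9])[c:6]1ccccc1`.

The step drawn here, read from left to right, is a Chapman rearrangement.

The starting molecule `C/[N:3]=[C:1](/[O:9][c:6]1ccccc1)c1ccc(Cl)cc1` is an aryl imidate. C1 has three neighbours: N3, O9 and the ring carbon of the para-chlorophenyl group. N3 and O9 are both bonded to C1, and the phenyl ring hangs on O9 through C6. The chlorine stands on its ring opposite the carbon bound to C1. The methyl group on N3 and the para-chlorophenyl ring on C1 keep their attachments from left to right. Neither side carries a formal charge, the two sides hold the same atoms, and every hydrogen keeps its carbon: the two structures are isomers.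

One bond breaks and one forms. C6-O9 breaks, which takes the phenyl ring off oxygen. C6-N3 forms, which puts the same ring on nitrogen, attached through the same carbon. On the other side of these two atoms, O9-C1 rises to a double bond and C1-N3 drops to a single bond. The product `C[N:3]([C:1](=[O:9])c1ccc(Cl)cc1)[c:6]1ccccc1` is a tertiary amide: O9 is now a carbonyl oxygen on C1, and N3 now bears three carbon groups, namely the methyl group, the phenyl ring through C6 and the carbonyl carbon C1.

B3LYP-D3(BJ)/def2-SVP, gas phase, for energies, geometries and harmonic frequencies alike; in this class one molecule passes through the saddle point, and both barriers count from the reactant at its lowest located minimum.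

The energy that vibrations keep at absolute zero, the zero-point energy, differs between starting point and saddle point: that difference is added.

The barrier goes from 39.6 kcal/mol in electronic energy to 38.0 kcal/mol with zero-point energy: by -1.6 kcal/mol.

Four in five of 127 counted reactions of the class show a correction from -1.9 kcal/mol to -1.4 kcal/mol, median -1.7 kcal/mol.

A margin of 0.3 kcal/mol around the electronic barrier less 1.7 kcal/mol took in at least four in five of these reactions: keep it for a further reaction.

39.6 kcal/mol less 1.7 kcal/mol leaves 37.9 kcal/mol; computed: 38.0 kcal/mol; the gap, 0.1 kcal/mol, lies inside the margin.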